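What did the forecaster have to go on? It had the two drawn structures, the list of bonds that change, and the name of the method; it had no energy, no length and no bond order. The reactant is `CC1O[CH:2]([OH:5])[CH2:9]O[C:6]1=[O:7]`, a six-membered ring that holds two ring oxygens, a carbonyl group at C6 and a hydroxyl group on C2. The product is `CC(OC=O)C1(O)CO1`, an open chain that ends in a three-membered ring. Read with labels, the step is `CC1O[CH:2]([OH:5])[CH2:9]O[C:6]1=[O:7]>>CC(O[CH:2]=[O:5])[C:6]1([OH:7])O[CH2:9]1`. The methylene carbon C9 leaves C2 and attaches to C6: C2-C9 breaks and C9-C6 forms. The hydroxyl hydrogen H5 changes oxygens: O5-H5 breaks and O7-H5 forms. In the drawings C2-O5 rises to a double bond and C6-O7 drops to a single bond.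

How did the reasoning run from there? The forecaster pictured one cycle of reacting atoms, in which C9 would bridge two carbons and H5 would bridge two oxygens. It reasoned that a carbon shift coupled to a hydrogen transfer should be costly, since a carbon-carbon bond and an oxygen-hydrogen bond would both have to be given up in part while a small ring closes. The forecaster thought that the oxygen next to C2 would help C9 to depart, and that the oxygen on C9 would help as well. The forecaster judged the product to be the poorer side in energy, so it expected a transition state toward the product side. From that it inferred that C2-C9 should be long there and that H5 should already sit close to O7.

What has to be known before anything else? The geometry of the saddle point, where the reacting atoms form a ring of six atoms. Take the breaking carbon-carbon bond. The optimised structures have C2-C9 measuring 1.52 Å at the reactant end of the path and then C2-C9 measuring 2.18 Å at the transition state. The forecast of 2.05 Å for C2-C9 is 0.13 Å shorter than the calculated value and counts as a hit. Where, then, is the hydrogen? The computed saddle point has O5-H5 measuring 1.11 Å and O7-H5 measuring 1.34 Å. On this second distance, the forecast of 1.15 Å for O7-H5 is 0.19 Å shorter than the calculated value.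

Lengths alone do not say how far each bond has come, and for that a measure is needed: charges are IAO charges and bond orders are Wiberg bond orders in the IAO basis, at B3LYP-D3(BJ)/def2-SVP. On the carbon side, C2-C9 has made 65% of its change in bond order at the transition state, and C9-C6 has made 55% of its change in bond order. On the hydrogen side, O5-H5 has made 40% of its change in bond order, and O7-H5 has made 39% of its change in bond order. Which atoms move in the imaginary mode? The saddle point carries a single imaginary frequency of 824i cm-1; in it O7-H5 makes up 56% of the stretching of the four forming and breaking bonds in the imaginary mode, and O5-H5 makes up 34% of the stretching of the four forming and breaking bonds in the imaginary mode. What do the four bonds give as a whole? In the calculation, on average the four forming and breaking bonds stand at 50% of their change in bond order at the transition state. As to where on the path the saddle point stands, the blind forecast that the transition state would be late does not hold: this is a central transition state.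

The remaining question is how high the saddle point lies, and an energy needs its convention: what follows is electronic energy at M06-2X/def2-TZVP on geometries from B3LYP-D3(BJ)/def2-SVP in the gas phase wherever nothing else is named, with each barrier counted from the minimum at the reactant end of the path. The end points are separated by a 17.5 kcal/mol reaction energy in electronic energy between the minima at the two ends of the path at M06-2X/def2-TZVP//B3LYP-D3(BJ)/def2-SVP in the gas phase. The climb itself comes out as a barrier of 68.6 kcal/mol in electronic energy above the minimum at the reactant end of the path at M06-2X/def2-TZVP//B3LYP-D3(BJ)/def2-SVP in the gas phase. The blind forecast of 50.0 kcal/mol for the barrier in electronic energy above the minimum at the reactant end of the path at M06-2X/def2-TZVP//B3LYP-D3(BJ)/def2-SVP in the gas phase lies 18.6 kcal/mol under the calculated value.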